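`C[C:3]1=[C:2](C)[C@H:7](Cl)[C:5]1=O`

One bond has to break, C5-C7, and no new connection between atoms forms. In the same step C2-C7 rises to a double bond, C5-C3 rises to a double bond, and C3-C2 drops to a single bond. The starting structure is a four-membered ring with a carbonyl group, a methyl group on each alkene carbon and a chlorine on its one saturated carbon. Drawn with labels it is `C[C:3]1=[C:2](C)[C@H:7](Cl)[C:5]1=O`: C7 carries the chlorine and a hydrogen, C5 the carbonyl oxygen, and C2 and C3 one methyl group each. The second path is drawn from `C[C:3]1=[C:2](C)[C@@H:7](Cl)[C:5]1=O`. The two drawings are mirror images, and either enantiomer can take either path.

The list of changing bonds is the same for both paths, and they go by the name of the alkene at C2-C7. One path is `C[C:3]1=[C:2](C)[C@H:7](Cl)[C:5]1=O>>C[C:3](/[C:2](C)=[CH:7]\Cl)=[C:5]=O`, the Z-alkene path, ending in `CC(=C=O)/C(C)=C\Cl`. The other is the E-alkene path, ending in `CC(=C=O)/C(C)=C/Cl`.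

Throughout, bond orders are Wiberg bond orders in the IAO basis and charges are IAO charges, at B3LYP-D3(BJ)/def2-SVP. What has to be known? How long is C5-C7 at each transition state, how high is each barrier, and which of the two paths has the lower one? The drawings give none of this, and each point has to be put to the calculation in turn.

How long has C5-C7 become on the Z-alkene path? The optimised structure has C5-C7 measuring 2.17 Å at the Z-alkene transition state. The same question goes to the other path, whose optimised saddle point has C5-C7 measuring 2.13 Å at the E-alkene transition state.

A length leaves the energy open. How high does each saddle point stand? What follows is electronic energy at ωB97M-V/def2-TZVP on geometries from B3LYP-D3(BJ)/def2-SVP in the gas phase wherever nothing else is named, with each barrier counted from the reactant at its lowest located minimum. From the Z-alkene path to the E-alkene path the barrier in electronic energy above the reactant at its lowest located minimum at ωB97M-V/def2-TZVP//B3LYP-D3(BJ)/def2-SVP in the gas phase goes down by 9.5 kcal/mol, from 38.2 kcal/mol to 28.7 kcal/mol. In the calculation, the E-alkene path is favoured over the Z-alkene path, of the paths computed.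

What sets the two saddle points apart? A sceptic asks for their position along the path, and here the transition state is late in both paths. Next come the two atoms of the breaking bond. What charge does the carbonyl carbon carry at each saddle point? The charge on C5 at the Z-alkene transition state, 0.41 e, is more positive than that at the E-alkene transition state, 0.38 e. And the carbon with the chlorine? The charge on C7 at the Z-alkene transition state, -0.26 e, and that at the E-alkene transition state, -0.25 e, are about the same.

A barrier leaves the far end of each path open. What lies between the two sides of each reaction? The reaction energy in electronic energy between the separate, relaxed molecules of the two sides at ωB97M-V/def2-TZVP//B3LYP-D3(BJ)/def2-SVP in the gas phase on the Z-alkene path, 6.8 kcal/mol, is higher than that on the E-alkene path, 5.1 kcal/mol.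

One check remains: what do the barriers come to at the level of the geometries? The barrier in electronic energy above the reactant at its lowest located minimum at B3LYP-D3(BJ)/def2-SVP in the gas phase on the E-alkene path, 25.4 kcal/mol, is lower than that on the Z-alkene path, 35.5 kcal/mol.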